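`CS(=O)(=O)[C:2]([CH:1]=[CH2:8])=[CH2:4].O=C[C:5](Cl)=[CH2:9]`

Two bonds have to be made: C8-C5 forms and C4-C9 forms. None is marked as breaking. Three double bonds give way in the same step: C8-C1 drops to a single bond, C2-C4 drops to a single bond, and C5-C9 drops to a single bond. Between them, C1-C2 rises to a double bond.

Who brings which atoms? The diene `CS(=O)(=O)[C:2]([CH:1]=[CH2:8])=[CH2:4]` carries a methylsulfonyl group on C2 and offers its two methylene ends, C8 and C4. The partner `O=C[C:5](Cl)=[CH2:9]` has chlorine and the aldehyde group on C5, and a plain methylene at C9. The substituted carbon C5 is joined to C8, and C9 to C4, to give the cyclohexene `CS(=O)(=O)[C:2]1=[CH:1][CH2:8][C@@:5](Cl)(C=O)[CH2:9][CH2:4]1`.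

What shape does the saddle point take? The reacting atoms form a ring of six atoms there, the diene is s-cis, and the approach is endo. This saddle point and the minima on both sides of it were optimised at B3LYP-D3(BJ)/def2-SVP; every other level named below is a single point on those geometries.

How high is the barrier, and how does the number depend on the level that is asked? A convention comes before any answer: energies are given in electronic energy at B3LYP-D3(BJ)/def2-SVP in the gas phase, unless something else is named, and a barrier is counted from the separated molecules.

At the geometry's own level the calculation gives a barrier of 4.5 kcal/mol in electronic energy above the separated molecules at B3LYP-D3(BJ)/def2-SVP in the gas phase.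

What remains when the dispersion term is left out? The answer is a barrier of 14.6 kcal/mol in electronic energy above the separated molecules at B3LYP/def2-SVP//B3LYP-D3(BJ)/def2-SVP in the gas phase. The term has its own entry: at B3LYP-D3(BJ)/def2-SVP, in electronic energy, the D3(BJ) dispersion term lowers the barrier, counted from the separated molecules, by 10.1 kcal/mol.

What does the other basis set give with the dispersion term kept? On the same geometries it yields a barrier of 4.5 kcal/mol in electronic energy above the separated molecules at B3LYP-D3(BJ)/6-31G(d)//B3LYP-D3(BJ)/def2-SVP in the gas phase.

Two further levels are left. One of them returns a barrier of 8.9 kcal/mol in electronic energy above the separated molecules at M06-2X/6-31G(d)//B3LYP-D3(BJ)/def2-SVP in the gas phase. From the other comes a barrier of 12.9 kcal/mol in electronic energy above the separated molecules at ωB97M-V/def2-TZVP//B3LYP-D3(BJ)/def2-SVP in the gas phase.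

How much energy is set free between the two sides? The geometry's own level has a reaction energy in electronic energy between the separate, relaxed molecules of the two sides at B3LYP-D3(BJ)/def2-SVP in the gas phase that comes to -51.4 kcal/mol. On the same geometries, another of the levels has a reaction energy in electronic energy between the separate, relaxed molecules of the two sides at ωB97M-V/def2-TZVP//B3LYP-D3(BJ)/def2-SVP in the gas phase that comes to -52.6 kcal/mol.

How do the barriers stand against the geometry's own level? Taken in the same order, going from B3LYP-D3(BJ)/def2-SVP to B3LYP-D3(BJ)/6-31G(d)//B3LYP-D3(BJ)/def2-SVP, in electronic energy in the gas phase, moves the barrier, counted from the separated molecules, by 0.0 kcal/mol, which counts as about the same. Next, going from B3LYP-D3(BJ)/def2-SVP to M06-2X/6-31G(d)//B3LYP-D3(BJ)/def2-SVP, in electronic energy in the gas phase, raises the barrier, counted from the separated molecules, by 4.4 kcal/mol. Finally, going from B3LYP-D3(BJ)/def2-SVP to ωB97M-V/def2-TZVP//B3LYP-D3(BJ)/def2-SVP, in electronic energy in the gas phase, raises the barrier, counted from the separated molecules, by 8.4 kcal/mol.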